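The question is what barrier the step from `[C-:7]#[N+:9][CH2:1]CC1CCCC1` to `N#CCCC1CCCC1` has, and how that number depends on the starting point of the count and on the level of theory.

As drawn, C1 is a methylene carbon that carries N9, and N9 is joined by a triple bond to the terminal carbon C7. The other neighbour of C1 is a further methylene carbon. The chain ends in a cyclopentyl ring. In the product, C1 carries C7 and N9 is the terminal atom, so C1-N9 breaks and C1-C7 forms. The step drawn here, read from left to right, is a rearrangement of an isocyanide to a nitrile.

The forecaster pictured C1 bridging C7 and N9 with a partial positive charge on C1. It reasoned that the distant ring would offer C1 only ordinary alkyl donation. It also reasoned that a primary carbon would bear that charge poorly, so the barrier should lie on the high side. For the overall energy, the forecaster expected the nitrile to lie well below the isocyanide because a neutral triple bond would replace a charge-separated one and a carbon-carbon single bond would replace a weaker carbon-nitrogen single bond. It assumed that the alkyl substituent would make almost no difference to this energy.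

Now the numbers, and first their convention: energies are given in electronic energy at ωB97M-V/def2-TZVP//B3LYP-D3(BJ)/def2-SVP in the gas phase, unless something else is named, and a barrier is counted from the reactant at its lowest located minimum. The climb from the isocyanide to the saddle point comes out as a 37.6 kcal/mol barrier in electronic energy above the reactant at its lowest located minimum at ωB97M-V/def2-TZVP//B3LYP-D3(BJ)/def2-SVP in the gas phase. The blind forecast of 39.0 kcal/mol for the barrier in electronic energy above the reactant at its lowest located minimum at ωB97M-V/def2-TZVP//B3LYP-D3(BJ)/def2-SVP in the gas phase was 1.4 kcal/mol too high, which counts as a hit. The step as a whole has a -20.5 kcal/mol reaction energy in electronic energy between the separate, relaxed molecules of the two sides at ωB97M-V/def2-TZVP//B3LYP-D3(BJ)/def2-SVP in the gas phase. The blind forecast of -23.0 kcal/mol for the reaction energy in electronic energy between the separate, relaxed molecules of the two sides at ωB97M-V/def2-TZVP//B3LYP-D3(BJ)/def2-SVP in the gas phase was 2.5 kcal/mol too low.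

Next comes the starting point of the count. Taken from the end of the path itself, the calculation yields a 37.6 kcal/mol barrier in electronic energy above the minimum at the reactant end of the path at ωB97M-V/def2-TZVP//B3LYP-D3(BJ)/def2-SVP in the gas phase.

The level of theory is the remaining variable, with the structures left untouched. With the saddle point and the minima on both sides kept as optimised at B3LYP-D3(BJ)/def2-SVP, the barrier in electronic energy above the reactant at its lowest located minimum in the gas phase comes to 43.1 kcal/mol at B3LYP-D3(BJ)/def2-SVP, 38.8 kcal/mol at M06-2X/def2-TZVP, 39.9 kcal/mol at ωB97X-D/6-311+G(d,p) and 37.6 kcal/mol at ωB97M-V/def2-TZVP. Two shifts against the level of the geometries can be stated for this saddle point. In electronic energy in the gas phase, the change from B3LYP-D3(BJ)/def2-SVP to M06-2X/def2-TZVP//B3LYP-D3(BJ)/def2-SVP lowers the barrier, counted from the reactant at its lowest located minimum, by 4.3 kcal/mol. In electronic energy in the gas phase, the change from B3LYP-D3(BJ)/def2-SVP to ωB97X-D/6-311+G(d,p)//B3LYP-D3(BJ)/def2-SVP lowers the barrier, counted from the reactant at its lowest located minimum, by 3.3 kcal/mol.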